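We start at the bond that turns: in each drawing here it is a single bond joining a pair of aromatic rings, with substituents on the atoms at either end. The step, each time, is the passage of two joined aromatic rings through a common plane. We want the price of that passage for each case, and we put all our drawings through the same treatment. OrbMol v2 (a neural network potential) gave structures and energies.

Here is `[F:2][c:4]1ccc[c:1]([c:7]1-[c:3]1[cH:6]nc(c(=O)[n:8]1[CH2:5]C(C)C)-n1cccn1)F`, molecule A. The bond C3-C7 joins a pyrazinone ring to a phenyl ring. On the pyrazinone we see a carbonyl group on the carbon next to N8, a pyrazole attached through its nitrogen on the carbon after that, and an isobutyl group on N8, whose methylene carries H5. Of the four atoms beside the axis of molecule A, C6 bears a hydrogen, N8 bears a methylene carbon, C4 bears a fluorine and C1 bears a fluorine.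

Next on the board goes `F[c:16]1[c:9](-[c:12]2[n:10](cn[cH:14]2)CCNc2c3c(ccc2)cccc3)[c:13]([F:11])ccc1O`, molecule B. Here C9-C12 joins a phenol ring to an imidazole ring. The hydroxy group sits on the carbon next to C16, and the chain from N10 runs through an ethylene link to an amine nitrogen that carries a naphthalene. Around C9-C12 of molecule B, C13 bears a fluorine, C16 bears a fluorine, N10 bears a methylene carbon and C14 bears a hydrogen.

Last we draw `n1(cccn1)-c1c(=O)[n:22]([CH2:21]C2CC2)[c:20]([c:25]([Cl:19])n1)-[c:18]1[c:24]([F:23])cc(F)c[c:17]1F`, molecule C. Its bond C20-C18 joins a pyrazinone ring, again with carbonyl and pyrazole, to a phenyl ring with a further fluorine on the carbon opposite C18. A cyclopropane ring hangs from C21, the carbon on N22. Around C20-C18 of molecule C, C25 bears a chlorine, N22 bears a methylene carbon, C17 bears a fluorine and C24 bears a fluorine.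

These molecules differ in more than the groups beside the axis. We still lay them side by side, pair of neighbours against pair of neighbours, and we ask the board one thing: how do the barriers rank? The potential approximates ωB97M-V with def2-TZVPD. We take the drawings in order, and we follow each ring through the plane of its partner. The measure is gas-phase electronic energy, from the first minimum. We write down a 26.8 kcal/mol barrier for molecule A on the board. Each barrier comes from one starting conformer only. At the top of the barrier N8 of molecule A faces C4 and C6 faces C1. The angle between the two ring planes of molecule A reads 24° at the top of the barrier, against about 65° in the starting form and about 70° in the final form. Where N8 of molecule A passes C4, H5···F2 closes to 1.98 Å at the top of the barrier. The end minus the start of molecule A comes to 0.0 kcal/mol, and the two count as level.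

The second drawing gives us a barrier of 9.8 kcal/mol for molecule B. In the flat form of molecule B C13 lines up with C14, and C16 with N10. At the top of the barrier the twist of one ring against the other of molecule B comes to 6°; it is about 65° in the starting form and about 55° in the final form. At the top of the barrier, where C13 of molecule B meets C14, F11···H14 is down to 2.07 Å. The end of molecule B lies at 0.1 kcal/mol against the start, which counts as level. Each molecule has a single located saddle point here, and more may exist.

Now we come back to the board for the last drawing, and we write up a climb of 34.3 kcal/mol to the saddle point for molecule C. Going through the plane brings C25 of molecule C past C24 and N22 past C17. The twist about C20-C18 of molecule C is about 80° in the starting form, 5° at the top of the barrier and about 80° in the final form. A turn about N22-C21 of molecule C comes with the motion. Where C25 of molecule C passes C24, Cl19···F23 closes to 2.64 Å at the top of the barrier. The end minus the start of molecule C is 0.1 kcal/mol, too little to call one the lower.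

We line the figures up in a column and read it from top to bottom. From the lowest barrier to the highest the order is molecule B, molecule A, molecule C.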